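`OC[C:6]([CH2:4][O:8][CH:2]=[CH2:1])=[CH2:9]`

The ring to keep in view has six atoms, C1, C2, O8, C4, C6 and C9, and it exists as a ring at the saddle point alone, in the shape of a boat. Neither end of the reaction has a ring as drawn.

Start material: `C=COCC(=C)CO`, with labels `OC[C:6]([CH2:4][O:8][CH:2]=[CH2:1])=[CH2:9]`. It's an open-chain ether, and O8 is the link. On one side of O8 sits a vinyl arm: C2 is bonded to O8, carries one hydrogen, and is double-bonded to the terminal methylene C1. On the other side, the methylene C4 joins O8 to C6, and C6 is double-bonded to the terminal methylene C9. So the chain runs C1, C2, O8, C4, C6, C9, with C1 and C9 as its two ends.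

Substituents, for later: just one on these six atoms, a hydroxymethyl group on C6. Its carbon and its oxygen stand outside the ring. Every other position on the six-atom chain carries hydrogen.

The full reaction: `OC[C:6]([CH2:4][O:8][CH:2]=[CH2:1])=[CH2:9]>>OC[C:6](=[CH2:4])[CH2:9][CH2:1][CH:2]=[O:8]`. C1-C9 forms and O8-C4 breaks. C2-O8 rises to a double bond, and C4-C6 rises to a double bond. C1-C2 drops to a single bond, and C6-C9 drops to a single bond.

Product: `C=C(CO)CCC=O`, with labels `OC[C:6](=[CH2:4])[CH2:9][CH2:1][CH:2]=[O:8]`. The ether link is gone. O8 ends up as the aldehyde oxygen on C2, and C2 keeps its hydrogen. C1 and C9 are now the two methylene units of the chain between the aldehyde carbon C2 and C6, with C1 next to C2 and C9 next to C6. C6 still holds the hydroxymethyl group, and C4 is now its terminal methylene.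

As drawn, this reaction is a Claisen-type [3,3]-sigmatropic rearrangement of an allyl vinyl or allyl aryl ether, sulfide or amine; a card of that class is counted over 54 such reactions that we have computed ourselves, each with a path that joins its two ends; all of them are computed here along the path that passes through a boat-shaped saddle point, and start from a 5-substituted allyl vinyl ether. Energies are electronic energies at ωB97M-V/def2-TZVP//B3LYP-D3(BJ)/def2-SVP in the gas phase; a barrier counts from the minimum at the reactant end of the path. From 33.5 kcal/mol to 37.6 kcal/mol run the middle eight tenths of the card's barriers; the median of all is 35.9 kcal/mol. Tried on its own members, each left out in turn, the median of the others misses the calculated barrier by 1.3 kcal/mol on the mean; 83% of these estimates lie within two kcal/mol. The card's estimate for this reaction, made without it, comes to 35.8 kcal/mol. The calculation gives a barrier of 37.1 kcal/mol. Among the card's barriers this one lies inside the span that holds eight of ten. The estimate missed by 1.3 kcal/mol, too low; that is about as large as the card's mean error of 1.3 kcal/mol. At the saddle point, C1-C9: between 2.31 Å and 2.43 Å in eight of ten of the card's reactions, 2.38 Å by the card's estimate, 2.45 Å in the calculation; O8-C4: between 1.87 Å and 1.97 Å in eight of ten of the card's reactions, 1.94 Å by the card's estimate, 1.99 Å in the calculation. Judged by how far the bond changes have come, the transition state is central.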